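`CN=[C:8]=[N:2]C.[O:4]=[CH:9][OH:1]`

Notes to self, reading from the drawing. C8 is the central carbon of the carbodiimide; it sits between N2 and a second nitrogen, and each of those nitrogens bears a methyl group. On the acid side, C9 holds one hydrogen, O4 by a double bond and O1 by a single bond, and H1 sits on O1. The step as drawn: `CN=[C:8]=[N:2]C.[O:4]=[CH:9][OH:1]>>C/N=[C:8](/[NH:2]C)[O:4][CH:9]=[O:1]`. The step drawn here, read from left to right, is an addition of a carboxylic acid to a carbodiimide over a ring of six, giving the O-acylisourea.

From the drawing, N2-H1 and C8-O4 form and O1-H1 breaks. H1 leaves O1 for N2, and O4 ends up on C8. In the drawn product, N2-C8 drops to a single bond, O4-C9 drops to a single bond and C9-O1 rises to a double bond.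

What could one say from these structures alone? The forecaster reasoned that C8 was electrophilic between its two nitrogens. It argued that the acid was a good proton donor. It assumed that H1 would already aim at N2 in the complex of the two partners. The forecaster guessed a figure for the barrier from these points. The forecaster pictured H1 moving between O1 and N2 as a single motion, so O1-H1 and N2-H1 should change together. It reasoned that C8-O4 would form in the same event. The forecaster pictured a partial proton transfer and a partial carbon-oxygen bond at the transition state, so it expected that state to be central. It expected a path in one stage with no hidden intermediate.

Now the path itself. The charges are IAO charges and the bond orders are of Wiberg's kind, in the IAO basis. What follows is electronic energy at B3LYP-D3(BJ)/def2-SVP in the gas phase wherever nothing else is named, with each barrier counted from the complex of the two partners. The atoms to watch are H1, C8 and O4: 3% into the stretch of the path in which the bonds change, the electronic energy at B3LYP-D3(BJ)/def2-SVP in the gas phase stands at 4.3 kcal/mol above the complex of the two partners; N2-H1 is 1.61 Å long (bond order 0.19), C8-O4 is 2.49 Å long (0.03), O1-H1 is 1.02 Å long (0.67).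

Where does the transition state lie? The transition state comes at 40% of the stretch of the path in which the bonds change. The blind forecast that the transition state would be central holds: judged by how far the bond changes have come at the transition state, 49% on average (under 40% early, over 60% late), the transition state is central; the per cent of the stretch says where it lies on the way, which is another measure. At the transition state, how do N2-H1 and C8-O4 compare? At the transition state, N2-H1 is further along than C8-O4.

How high is the climb? The calculation has a barrier in electronic energy above the complex of the two partners at ωB97M-V/def2-TZVP//B3LYP-D3(BJ)/def2-SVP in the gas phase that comes to 16.4 kcal/mol. Beside it stands a barrier in electronic energy above the complex of the two partners at B3LYP-D3(BJ)/def2-SVP in the gas phase that comes to 14.8 kcal/mol. The blind forecast of 14.0 kcal/mol for the barrier in electronic energy above the complex of the two partners at B3LYP-D3(BJ)/def2-SVP in the gas phase came out 0.8 kcal/mol too low, which counts as a hit.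

Do the bonds change together or one after the other? Along the path C8-O4 lags behind N2-H1. The blind forecast that the two bonds would change together along the path holds: along the path O1-H1 and N2-H1 change together. N2-H1 reaches half of its change at 36% of the stretch of the path in which the bonds change, and C8-O4 reaches half of its change at 62% of that stretch. As for the shape of the path, the blind forecast that the path would run in one stage holds: the path runs in one stage.

Now C8-O4, N2-H1 and O1-H1 once more: 98% into the stretch of the path in which the bonds change, the electronic energy at B3LYP-D3(BJ)/def2-SVP in the gas phase stands at 0.5 kcal/mol below the complex of the two partners; N2-H1 is 1.02 Å long (bond order 0.82), C8-O4 is 1.48 Å long (0.82), O1-H1 is 1.75 Å long (0.08). The point at 98% of that stretch is not the path's end: its energy stands 5.4 kcal/mol above the minimum at the product end of the path. The step has a -5.9 kcal/mol reaction energy in electronic energy between the minima at the two ends of the path at B3LYP-D3(BJ)/def2-SVP in the gas phase.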